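`COC(=O)C[C@@:1]1([Br:8])[N:5]=[N:4]1>>COC(=O)C[C:1][Br:8].[N:5]#[N:4]`

`N#CC[C@@:1]1([Br:8])[N:5]=[N:4]1>>N#CC[C:1][Br:8].[N:5]#[N:4]`

Read from left to right, both reactions drawn here are of one class: each is a loss of dinitrogen from a diazirine to a carbene.

Same in both: a diazirine, a three-membered ring of one carbon and two nitrogens with a double bond between the nitrogens. The ring carbon is C1, the nitrogens are N4 and N5. C1 carries Br8 and a methylene carbon, in the methoxycarbonyl member and the cyano member alike. Two bonds break, C1-N5 and C1-N4, and N5-N4 rises to a triple bond. The one change is the group on that methylene: the methoxycarbonyl group in the methoxycarbonyl member, the cyano group in the cyano member. The methylene stands next to C1, the atom that loses bonds, and the changed group stands one atom beyond it, away from the ring. Each reaction gives two products: dinitrogen, from N4 and N5, and a carbene with C1 as its carbene carbon, still bearing Br8 and the methylene with its group.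

Every barrier below is an electronic energy in the gas phase; a barrier means, for both members, the height above the reactant at its lowest located minimum; the geometries come from B3LYP-D3(BJ)/def2-SVP for both levels; a gap is called only where it is larger than 1.0 kcal/mol.

The barriers at B3LYP-D3(BJ)/def2-SVP are 34.6 kcal/mol for the methoxycarbonyl member and 33.7 kcal/mol for the cyano member, a gap of 0.9 kcal/mol: too close to call.

For the methoxycarbonyl member the barrier at ωB97M-V/def2-TZVP is 35.4 kcal/mol, for the cyano member it is 34.0 kcal/mol; the cyano member's is the lower by 1.4 kcal/mol.

The barriers move by +0.8 kcal/mol for the methoxycarbonyl member and by +0.3 kcal/mol for the cyano member between B3LYP-D3(BJ)/def2-SVP and ωB97M-V/def2-TZVP; the cyano member's barrier less the methoxycarbonyl member's makes a gap of -0.9 kcal/mol before the change and of -1.4 kcal/mol after, a move of 0.5 kcal/mol.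

For the 102 pairs counted in this class, which 78 reactions make up, the median size of a barrier's move is 0.6 kcal/mol, that of a gap's move 0.6 kcal/mol; 1.2 kcal/mol or less is the move of eight gaps in ten; among the 60 pairs with a called gap at B3LYP-D3(BJ)/def2-SVP the order is the same at ωB97M-V/def2-TZVP for 58, the other way round for none and too close to call for 2; the count takes in this pair too.

Where a further pair of the class comes in, what the gap is at B3LYP-D3(BJ)/def2-SVP serves as the estimate at ωB97M-V/def2-TZVP, and eight of ten stay within 1.2 kcal/mol of that; a barrier by itself moves by 0.6 kcal/mol in the median, no further than a gap (0.6 kcal/mol); how true either level is lies outside these numbers.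

This pair's gap moves by 0.5 kcal/mol, within the allowance of 1.2 kcal/mol; the order of the two is too close to call at B3LYP-D3(BJ)/def2-SVP and called at ωB97M-V/def2-TZVP, with the cyano member the lower.

How often such an estimate holds was counted on some computed cases of the class; for further cases it may hold less often.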